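Drawn with its labels, the step is `Cl[C:5]1=[CH:1]CCC[C@@H:4]1[N:6]=[N+:3]=[N-:8]>>Cl[C:5]1=[CH:4]CCC[C@H:1]1[N:8]=[N+:3]=[N-:6]`. On the left stands a ring of six carbons. C4 carries one hydrogen and the azide group, bonded through N6. Its ring neighbour C5 carries the chlorine and is double-bonded to C1, which carries one hydrogen. Three methylene groups close the ring from C1 back to C4. The azide chain runs N6, N3, N8, with the formal positive charge on N3 and the formal negative charge on N8. On the right the same chain stands on C1, bonded through N8, and the chlorine is still on C5. Across the arrow, N8-C1 forms and N6-C4 breaks. C4-C5 rises to a double bond, and C5-C1 drops to a single bond.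

The step drawn here, read from left to right, is a [3,3]-sigmatropic shift of an allylic azide (Winstein rearrangement). The two sides of this step are mirror images of one molecule, which a drawing without stereo marks does not show: the step is degenerate.

The saddle point of this step and the minima on both sides were optimised at B3LYP-D3(BJ)/def2-SVP, in gas phase; the other levels discussed here are single points on those structures. How high is the barrier at the level of the optimisation? What does a change of basis set do to the number for this saddle point, and what does a change of both functional and basis set do?

Unless something else is named, an energy here is an electronic energy at B3LYP-D3(BJ)/def2-SVP in the gas phase, and a barrier is counted from the reactant at its lowest located minimum. The first single point keeps the functional and replaces the basis set. Going from B3LYP-D3(BJ)/def2-SVP to B3LYP-D3(BJ)/6-31G(d)//B3LYP-D3(BJ)/def2-SVP, in electronic energy in the gas phase, lowers the barrier, counted from the reactant at its lowest located minimum, by 3.4 kcal/mol. The second single point replaces both the functional and the basis set. Going from B3LYP-D3(BJ)/def2-SVP to M06-2X/def2-TZVP//B3LYP-D3(BJ)/def2-SVP, in electronic energy in the gas phase, raises the barrier, counted from the reactant at its lowest located minimum, by 2.9 kcal/mol.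

With the shifts stated, the barriers themselves remain. With the saddle point and the minima on both sides kept as optimised at B3LYP-D3(BJ)/def2-SVP, the barrier in electronic energy above the reactant at its lowest located minimum in the gas phase comes to 25.5 kcal/mol at B3LYP-D3(BJ)/def2-SVP, 22.1 kcal/mol at B3LYP-D3(BJ)/6-31G(d) and 28.4 kcal/mol at M06-2X/def2-TZVP.

Now the energy between the two sides, taken in the same order of levels. Between them the calculation has a reaction energy of 0.0 kcal/mol in electronic energy between the separate, relaxed molecules of the two sides at B3LYP-D3(BJ)/def2-SVP in the gas phase. The first single point gives a reaction energy of 0.0 kcal/mol in electronic energy between the separate, relaxed molecules of the two sides at B3LYP-D3(BJ)/6-31G(d)//B3LYP-D3(BJ)/def2-SVP in the gas phase. The second single point gives a reaction energy of 0.0 kcal/mol in electronic energy between the separate, relaxed molecules of the two sides at M06-2X/def2-TZVP//B3LYP-D3(BJ)/def2-SVP in the gas phase.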